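What did the forecaster have in hand, and what was missing? It had the two drawn molecules, the list of bonds that change, and the question; it had no energy, no distance and no bond order. The structures themselves say this much: partner A is `[CH2:8]=[N+:4]=[N-:3]`, which bears N3, N4 and C8, and partner B is `CC(=O)O[CH:9]=[C:2](C)C`, which bears C2 and C9. Written with labels, the step is `[CH2:8]=[N+:4]=[N-:3].CC(=O)O[CH:9]=[C:2](C)C>>CC(=O)O[C@H:9]1[CH2:8][N:4]=[N:3][C:2]1(C)C`. C8-C9 forms and N3-C2 forms, and the product holds a five-membered ring with two adjacent nitrogen atoms. C9 carries the acetoxy group. C2 carries two methyl groups.

From there the forecaster reasoned toward a barrier. It thought that the acetoxy oxygen would push electron density toward C2, and that C9 would be the more electrophilic end of the alkene. The forecaster pictured the carbon end of the dipole as its nucleophilic terminus, so that the pairing of carbon with carbon should be a sensible one. Yet it judged both molecules to be nucleophilic overall, so the orbital match was expected to be mediocre. The two methyl groups were expected to get in the way of the incoming nitrogen and to add to the cost. On the geometry, the forecaster argued that the carbon-carbon contact should be the closer one, and that the nitrogen-carbon contact should be clearly longer. The forecaster assumed a strong release of energy on ring closure, so the saddle point should not come late. With one contact close and the other long, it concluded that the saddle point would be central.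

What has to be known first is whether there is a single saddle point to speak of at all. In the calculation, the path runs in one stage, and the reacting atoms form a ring of five atoms at the transition state.

How close have the two carbon atoms come there? The optimised saddle point has a C8-C9 distance of 2.23 Å at the transition state. On this distance, the forecast of 2.20 Å for C8-C9 came out 0.03 Å too short, which counts as a hit. And the nitrogen end? The same structure shows an N3-C2 distance of 2.29 Å. The forecast of 2.50 Å for N3-C2 came out 0.21 Å too long.

A distance alone does not tell how much of a bond is there, and a definition is needed before asking: bond orders are Wiberg bond orders in the IAO basis and charges are IAO charges, at B3LYP-D3(BJ)/def2-SVP. With that settled, C8-C9 stands at 36% of its change in bond order at the transition state, and N3-C2 stands at 29% of its change in bond order. What about the two of them as one measure? The answer is that on average the two forming bonds stand at 33% of their change in bond order. As for where on the path this saddle point lies, the blind forecast that the transition state would be central does not hold: the saddle point is early.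

The orbital question can be given its numbers too: the gap from the HOMO of partner A to the LUMO of partner B at B3LYP-D3(BJ)/def2-SVP, 5.9 eV, is larger than the gap from the HOMO of partner B to the LUMO of partner A at B3LYP-D3(BJ)/def2-SVP, 4.9 eV.

Now the height. An energy means nothing until its convention is fixed: barriers are counted from the separated molecules; unless something else is named they are given in electronic energy, in the gas phase, at ωB97M-V/def2-TZVP//B3LYP-D3(BJ)/def2-SVP. How does the ring closure end? The computed path ends with a reaction energy in electronic energy between the separate, relaxed molecules of the two sides at ωB97M-V/def2-TZVP//B3LYP-D3(BJ)/def2-SVP in the gas phase that comes to -40.7 kcal/mol. Does a surrounding medium matter to the climb? One test says that going from the gas phase to a conductor-like polarizable continuum model of acetonitrile at B3LYP-D3(BJ)/def2-SVP, in electronic energy, raises the barrier, counted from the separated molecules, by 1.2 kcal/mol. How high, then, is the saddle point itself? The calculation finds an 18.4 kcal/mol barrier in electronic energy above the separated molecules at ωB97M-V/def2-TZVP//B3LYP-D3(BJ)/def2-SVP in the gas phase. Against that figure, the blind forecast of 22.0 kcal/mol for the barrier in electronic energy above the separated molecules at ωB97M-V/def2-TZVP//B3LYP-D3(BJ)/def2-SVP in the gas phase came out 3.6 kcal/mol too high.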